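Study notes, for later. The forecaster could see the structures, the bonds that change, the level and the medium. It could see no number of the calculation: no energy, no length, no bond order.

Here is the step as drawn, so that I can read it again from the atoms: `c1coc([C@@:4]23[CH:2]=[CH:10][C@@H:11]([CH:3]=[CH:5]2)[CH2:7][CH2:8]3)c1>>c1coc(-[c:4]2[cH:2][cH:10][cH:11][cH:3][cH:5]2)c1.[CH2:7]=[CH2:8]`.

As drawn, from left to right, this step is a retro-Diels-Alder loss of an alkene from a bicyclooctadiene to an arene.

Reading the left side, C4 and C11 are the two bridgeheads, and three bridges join them. C2 and C10 make one bridge, with C2-C10 drawn double. C5 and C3 make the second, with C3-C5 drawn double. C8 and C7 make the third, which is saturated, with C8 on C4 and C7 on C11. C4 also carries the furyl group, and C11 carries a hydrogen. Take the saturated bridge away and a six-membered ring remains. On the right side that ring is drawn as an arene that still carries the furyl group, and the two carbons of the saturated bridge leave as a small alkene. So C4-C8 and C11-C7 break, and C7-C8 rises to a double bond. That leaves three questions for somebody with only the drawing: how high is the way over, how long are the two breaking bonds at the top, and where on the path does the top lie?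

The forecaster reasoned that the step should release a lot of energy. It argued that the ring would become an arene while a small stable alkene left. From this it expected an early transition state. It reasoned that the breaking bonds would need less stretching than in a step that released nothing. The forecaster thought the furyl group could stabilize radical or cationic character at C4 as C4-C8 stretched. It expected C4-C8 to be somewhat longer than C11-C7 at the saddle point. For the height, the forecaster reasoned that two carbon-carbon bonds would still have to stretch and that the bicyclic rigidity would have to go. It expected the cage to help and the aryl group at the bridgehead to shave a little off. The forecaster judged these effects against each other to settle on a single figure for the barrier.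

Now the calculation. Unless something else is named, an energy here is an electronic energy at ωB97M-V/def2-TZVP on geometries from B3LYP-D3(BJ)/def2-SVP in the gas phase, and a barrier is counted from the minimum at the reactant end of the path.

For the step as drawn, the calculation gives a barrier of 32.6 kcal/mol in electronic energy above the minimum at the reactant end of the path at ωB97M-V/def2-TZVP//B3LYP-D3(BJ)/def2-SVP in the gas phase.

The blind forecast of 32.0 kcal/mol for the barrier in electronic energy above the minimum at the reactant end of the path at ωB97M-V/def2-TZVP//B3LYP-D3(BJ)/def2-SVP in the gas phase was 0.6 kcal/mol too low, which counts as a hit.

The energy balance of the step is a reaction energy of -4.4 kcal/mol in electronic energy between the minima at the two ends of the path at ωB97M-V/def2-TZVP//B3LYP-D3(BJ)/def2-SVP in the gas phase.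

Along the path the bonds change in one stage.

On to the geometry, starting at the bridgehead with the furyl group. The optimised structures have C4-C8 measuring 1.59 Å at the reactant end of the path and C4-C8 measuring 2.16 Å at the transition state.

The forecast of 2.30 Å for C4-C8 was 0.14 Å too long, which counts as a hit.

At the other bridgehead the pair is C11-C7 measuring 1.57 Å at the reactant end of the path and C11-C7 measuring 2.01 Å at the transition state.

The forecast of 2.22 Å for C11-C7 was 0.21 Å too long.

Lengths alone leave the electrons out, so bond orders come next. By bond order is meant the Wiberg bond order in the IAO basis, by charge the IAO charge, at B3LYP-D3(BJ)/def2-SVP.

The saddle point has C4-C8 with a bond order of 0.43 at the transition state and C11-C7 with a bond order of 0.53. The bond of the leaving alkene appears as C7-C8 with a bond order of 1.40. Around the ring, the bonds at the furyl-bearing bridgehead stand as C4-C2 with a bond order of 1.17 and C4-C5 with a bond order of 1.17. The bonds at the opposite bridgehead stand as C10-C11 with a bond order of 1.17 and C11-C3 with a bond order of 1.18. The two etheno bonds come in with C2-C10 with a bond order of 1.70 and C3-C5 with a bond order of 1.70.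

Where on the path does the top lie? C4-C8 has made 53% of its change in bond order, and C11-C7 has made 44% of its change in bond order. The two bonds come with a synchronicity of 0.91 at the transition state. On average the two breaking bonds stand at 49% of their change in bond order at the transition state.

The blind forecast that the transition state would be early does not hold: the saddle point is central.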